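`Cl[C:6]1=[CH:2]CC[CH:9]=[CH:7]1.O=[N+]([O-])[CH:5]=[CH2:1]`

What does it do to the cycloaddition of `Cl[C:6]1=[CH:2]CC[CH:9]=[CH:7]1` when the group on C5 of the alkene is a nitro group in one member and a formyl group in the other?

As drawn, the diene carries its chlorine on C6, the internal carbon next to the diene end C2; C9 is the other end, and C7 stands between it and C6. The two alkenes are `[CH2:1]=[CH:5][N+](=O)[O-]` and `[CH2:1]=[CH:5]C=O`: in each, C5 bears the group that varies and C1 is a methylene end. Two bonds form, C2-C5 and C9-C1, and the reacting atoms make a ring of six atoms on an exo path in both members. C6-C7 rises to a double bond, C2-C6 drops to a single bond, C7-C9 drops to a single bond and C5-C1 drops to a single bond. The group that varies thus sits directly on an atom that gains a bond, and the diene is the same in both members.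

From the structures one would expect both groups to draw electron density out of the alkene toward their oxygens. The forecaster reasoned that the nitro group would do this more forcefully, since its positive nitrogen would sit directly on C5 and two oxygens would share the incoming charge. It expected C1 of the nitro alkene to be the more electrophilic carbon, and it expected a smaller orbital gap to the diene. The forecaster concluded that the nitro member would have the lower barrier, and it guessed a size for the gap between the two.

Unless something else is named, an energy here is an electronic energy at ωB97M-V/def2-TZVP on geometries from B3LYP-D3(BJ)/def2-SVP in the gas phase, and a barrier is counted from the separated molecules. On the two barriers, the blind forecast that the nitro member would have the lower barrier holds: the barrier in electronic energy above the separated molecules at ωB97M-V/def2-TZVP//B3LYP-D3(BJ)/def2-SVP in the gas phase for the nitro member, 16.6 kcal/mol, is lower than that for the formyl member, 18.3 kcal/mol. Read from one member to the other, the barrier in electronic energy above the separated molecules at ωB97M-V/def2-TZVP//B3LYP-D3(BJ)/def2-SVP in the gas phase of the nitro member lies 1.7 kcal/mol below that of the formyl member. The blind forecast of 2.5 kcal/mol for the gap by which the nitro member would lie below the other, both barriers taken in electronic energy above the separated molecules at ωB97M-V/def2-TZVP//B3LYP-D3(BJ)/def2-SVP in the gas phase, came out 0.8 kcal/mol too large, which counts as a hit.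

Now to the transition state of each member, one bond at a time. The group stands on C5, and the bond to ask about next is C2-C5, then C9-C1. The bond orders are of Wiberg's kind, in the IAO basis, at B3LYP-D3(BJ)/def2-SVP. On the progress of these bonds, the two members are about the same in the mean share of their change in bond order that the two forming bonds have made, the share of its change in bond order that C2-C5 has made and the share of its change in bond order that C9-C1 has made, all at the transition state. Setting the two forming bonds against each other, at the transition state of the formyl member, C2-C5 is less advanced than C9-C1.

How evenly do the two bonds change? The synchronicity at the transition state of the nitro member, 0.80, is larger than that at the transition state of the formyl member, 0.74. And where on the path does the saddle point stand? The transition state is early in both members.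

Where does the step end? The product of the nitro member is `O=[N+]([O-])[C@@H]1C[C@H]2C=C(Cl)[C@@H]1CC2`, and that of the formyl member is `O=C[C@@H]1C[C@H]2C=C(Cl)[C@@H]1CC2`. For the whole step, the reaction energy in electronic energy between the separate, relaxed molecules of the two sides at ωB97M-V/def2-TZVP//B3LYP-D3(BJ)/def2-SVP in the gas phase for the formyl member, -38.0 kcal/mol, is higher than that for the nitro member, -43.3 kcal/mol.

One pair of barriers remains, from the method that supplied the geometries: the barrier in electronic energy above the separated molecules at B3LYP-D3(BJ)/def2-SVP in the gas phase for the formyl member, 10.0 kcal/mol, is higher than that for the nitro member, 8.4 kcal/mol.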